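Notes to self on a shift of a carbon group between two nitrogens. Reactant `[H]/N=[C:3](\[NH:8][C:4](=C)N)[NH:7]C`, product `[H]/N=[C:3](\[NH-:8])[N@H+:7](C)[C:4](=C)N`. Read the drawing before anything else. C3 is the central carbon: it carries an imine nitrogen with its hydrogen, plus the two nitrogens N7 and N8. N7 bears a methyl group and one hydrogen. N8 bears one hydrogen and is bonded to C4. C4 itself has a terminal methylene group attached by a double bond and an amino group. In the product C4 sits on N7, which then has four substituents and a formal positive charge, while N8 keeps only C3 and its hydrogen and is drawn with a formal negative charge. So N7-C4 forms and N8-C4 breaks, and the reacting atoms N7, C3, N8 and C4 make a ring of four atoms at the transition state.

What one would expect from the structures alone, as a forecaster argued it with no numbers at hand. The forecaster reasoned that the amino and methylene groups on C4 could support positive character there as the old bond stretches, so it expected N8-C4 to change before N7-C4. The forecaster thought the charge-separated product would be costly in the gas phase, so the transition state should be late. The forecaster pictured a single saddle with no intermediate, so the path should run in one stage. For the barrier, the forecaster argued from the four-membered ring, the poor overlap it expected there and the charge separation.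

Conventions, so I do not mix things up later: unless something else is named, an energy here is an electronic energy at B3LYP-D3(BJ)/def2-SVP in the gas phase, and a barrier is counted from the minimum at the reactant end of the path. Also, by bond order is meant the Wiberg bond order in the IAO basis.

Now walk along the path from the reactant end. The thing to look at near the start of the stretch is how distant N7 still is from C4 and what the old bond looks like: at 2% of the stretch of the path in which the bonds change the electronic energy at B3LYP-D3(BJ)/def2-SVP in the gas phase is 23.2 kcal/mol above the minimum at the reactant end of the path, with N7-C4 at 2.38 Å (bond order 0.03), N8-C4 at 1.44 Å (0.99).

Next thing to ask is how high the top is. The calculation gives a barrier of 63.9 kcal/mol in electronic energy above the minimum at the reactant end of the path at B3LYP-D3(BJ)/def2-SVP in the gas phase. Beside it, on the same geometries, the calculation gives a barrier of 63.1 kcal/mol in electronic energy above the minimum at the reactant end of the path at ωB97M-V/def2-TZVP//B3LYP-D3(BJ)/def2-SVP in the gas phase. On the height: the blind forecast of 48.0 kcal/mol for the barrier in electronic energy above the minimum at the reactant end of the path at B3LYP-D3(BJ)/def2-SVP in the gas phase came out 15.9 kcal/mol too low.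

Where does the top lie along the stretch? The calculation says that the transition state comes at 59% of the stretch of the path in which the bonds change. On the position: the blind forecast that the transition state would be late does not hold: judged by how far the bond changes have come, the transition state is central.

How do the two bonds at C4 stand relative to each other? The midpoints are what to note down: N7-C4 is half changed at 50% of the stretch of the path in which the bonds change, and N8-C4 is half changed at 61% of that stretch. On the sequence: the blind forecast that N8-C4 would change before N7-C4 along the path has the numbers leaning against it: they put N7-C4 ahead, though not by enough on every measure for a firm call.

On the shape of the path: the forecast that the path would run in one stage holds: along the path the bonds change in one stage.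

Finally the product end, where the question is what remains between N8 and C4 and what the energy is there: at 99% of the stretch of the path in which the bonds change the electronic energy at B3LYP-D3(BJ)/def2-SVP in the gas phase is 43.7 kcal/mol above the minimum at the reactant end of the path, with N7-C4 at 1.51 Å (bond order 0.90), N8-C4 at 2.26 Å (0.07).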